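`CC(=O)[C:1]#[N+:9][O-:6].CC/[CH:5]=[CH:7]\C`

Question: what does this step make of its two molecules, atom by atom? An acetyl group sits on C1 of the nitrile oxide `CC(=O)[C:1]#[N+:9][O-:6]`, where C1 is triple-bonded to N9 and N9 is bonded to O6; N9 carries a formal positive charge and O6 a formal negative charge. In the alkene `CC/[CH:5]=[CH:7]\C`, a chain of five carbons, C5 bears an ethyl group and one hydrogen, C7 bears a methyl group and one hydrogen, and the double bond C5-C7 is drawn cis. The product side is the one molecule `CC[C@H:5]1[C:1](C(C)=O)=[N:9][O:6][C@H:7]1C`. The step drawn here, read from left to right, is a 1,3-dipolar cycloaddition of a nitrile oxide to an alkene. Two bonds form, C1-C5 and O6-C7, each joining an end of the three-atom unit of C1, N9 and O6 to one alkene carbon. No connection between atoms is gone on the product side. C1-N9 drops to a double bond, and C5-C7 drops to a single bond. The formal charges on N9 and O6 are absent from the product. The new ring has five atoms, with its oxygen and nitrogen bonded to each other. C5 and C7 are drawn in the product as stereocentres with a defined configuration. By reaction energy is meant the difference between the separate, relaxed molecules of the two sides; the energies are electronic, in the gas phase; both levels are run on one set of geometries, from B3LYP-D3(BJ)/def2-SVP. From B3LYP-D3(BJ)/def2-SVP to B3LYP-D3(BJ)/def2-TZVP this step's reaction energy goes from -48.9 kcal/mol to -44.1 kcal/mol; the shift is +4.8 kcal/mol. For this class (1,539 counted steps), the shift has a median of +4.4 kcal/mol, eight of ten from +3.3 kcal/mol to +5.6 kcal/mol; this step is among those counted and lies inside that span. For a further step of this class, the reaction energy at B3LYP-D3(BJ)/def2-TZVP is estimated as the one at B3LYP-D3(BJ)/def2-SVP plus 4.4 kcal/mol, with a margin of 1.2 kcal/mol (how far the span above reaches from its median); that margin is on the change of level alone. This step by the rule: -48.9 kcal/mol plus 4.4 kcal/mol comes to -44.5 kcal/mol; the calculation at B3LYP-D3(BJ)/def2-TZVP has -44.1 kcal/mol, a gap of 0.4 kcal/mol, inside the margin. For steps of this kind the more reliable ωB97M-V/def2-TZVP puts the reaction energy about 12 kcal/mol lower than B3LYP-D3(BJ)/def2-TZVP does, which would make it about -56 kcal/mol for this step.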